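In `CC(N)[CH2:9][NH:4][CH:2](C)[CH:7](C)C>>C[C@@H](N)/[CH:9]=[NH+:4]\[CH-:2]C.C[CH2:7]C` the new bond is C7-H9, which forms. C2-C7 breaks, and C9-H9 breaks. The steps of its class are taken from two public data sets and computed anew: those in which the same pattern of bonds between the same elements forms, breaks and changes in order. The reactant `CC(N)[CH2:9][NH:4][CH:2](C)[CH:7](C)C` is a neutral, open-chain secondary amine. Its nitrogen, N4, bears one hydrogen and two carbon substituents, C9 and C2. C9 is a methylene carbon: it carries H9, a second hydrogen and a neighbouring carbon that bears a methyl group and a primary amino group. C2 is a methine carbon with one hydrogen, one methyl group, N4 and C7. C7 is a methine carbon too, with one hydrogen, two methyl groups and C2. The chain from C9 through N4 and C2 to C7 spans three bonds, and H9 passes from one end of this chain to the other. At the saddle point the reacting atoms C2, C7, H9, C9 and N4 form a ring of five atoms. Loss of C2-C7 cuts the molecule into two fragments. One fragment is propane, `C[CH2:7]C`, in which C7 now bears the former H9 beside its own hydrogen and two methyl groups. The other is `C[C@@H](N)/[CH:9]=[NH+:4]\[CH-:2]C`, where C9-N4 rises to a double bond. N4 there bears a formal positive charge and C2, which keeps its hydrogen and methyl group, a formal negative charge, while the fragment as a whole is neutral. C2-N4 is drawn as a single bond in reactant and product alike. The primary amino group and the methyl groups keep all their drawn bonds.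

Electronic energies in the gas phase, barriers from the minimum at the reactant end of the path; both levels on geometries from B3LYP-D3(BJ)/def2-SVP. This step's barrier reads 74.8 kcal/mol at B3LYP/def2-SVP and 75.3 kcal/mol at B3LYP-D3(BJ)/def2-SVP, a move by +0.5 kcal/mol. Eight of ten of the 79 steps of its class computed alike show a move between -0.6 kcal/mol and +0.7 kcal/mol, with a median of -0.2 kcal/mol: this step lies inside that span. The class's median move, -0.2 kcal/mol, is small: what counts on a next step of this class computed alike is the allowance: the barrier at B3LYP/def2-SVP with the median added came within 0.9 kcal/mol of the barrier at B3LYP-D3(BJ)/def2-SVP in eight of ten or more of these steps. On this step itself 74.8 kcal/mol with the median added gives 74.6 kcal/mol, 0.7 kcal/mol from the 75.3 kcal/mol at B3LYP-D3(BJ)/def2-SVP: within that allowance; without the median added the miss is 0.5 kcal/mol; this step is itself among the 79 steps counted. With the geometries unchanged, a better level, ωB97M-V/def2-TZVP, gives this step a barrier of 84.6 kcal/mol.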